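The bonds to be made and broken carry their atom labels in the reaction as drawn: `CCOC(=O)/[CH:3]=[CH:6]/C.C[C:7](=[O:5])[O:4][OH:8]>>CCOC(=O)[C@H:3]1[C@H:6](C)[O:8]1.C[C:7]([OH:5])=[O:4]`. As drawn, from left to right, this step is an epoxidation of an alkene by a peracid (the Prilezhaev reaction). The alkene is `C/[CH:6]=[CH:3]/C(=O)OCC`, ethyl crotonate, and the peracid is `C[C:7](=[O:5])[O:4][OH:8]`, peracetic acid. In the alkene, C3 and C6 are joined by the double bond. C3 carries one hydrogen and the ethyl ester group, whose carbonyl carbon is bonded directly to C3; C6 carries one hydrogen and a methyl group. As drawn, the methyl group and the ester group stand on opposite sides of the double bond. In the peracid, a methyl group sits on C7, C7 is double-bonded to O5 and single-bonded to O4, O4 is bonded to O8, and O8 bears H8. O8 is the atom handed over to the alkene. It has to make two new bonds, C3-O8 and C6-O8, one to each carbon of the double bond. The O8-O4 bond breaks and the O8-H8 bond breaks. H8 ends up on the carbonyl oxygen of the peracid: the H8-O5 bond forms. The C6-C3 bond drops to a single bond. On the peracid side, the C7-O5 bond drops to a single bond and the O4-C7 bond rises to a double bond. The ethyl ester group and both methyl groups stay as drawn. The main product, `CCOC(=O)[C@@H:3]1[O:8][C@H:6]1C`, holds a new ring of three atoms, C3, C6 and O8, an epoxide; C3 now bears the ester group and C6 the methyl group, and both ring carbons are stereocentres as drawn. The second product is `CC(=O)O`, acetic acid. Both barriers are electronic energies in the gas phase, counted from the separated molecules, on geometries from B3LYP-D3(BJ)/def2-SVP. This step's barrier is 30.7 kcal/mol at M06-2X/def2-TZVP and 26.5 kcal/mol at ωB97M-V/def2-TZVP: it moves by -4.2 kcal/mol. For that change the class's median is -3.9 kcal/mol over 176 steps computed alike; eight of ten lie between -4.4 kcal/mol and -3.1 kcal/mol; this step lies inside that span. What to allow for on a next step of this class computed alike: 0.8 kcal/mol around the barrier at M06-2X/def2-TZVP with the class's median added, as in eight of ten or more of these steps. For this step too the sum came within the allowance: 26.8 kcal/mol, 0.3 kcal/mol from its barrier at ωB97M-V/def2-TZVP; with nothing added the two barriers lie 4.2 kcal/mol apart; this step is itself among the 176 steps counted.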